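Note to self on `CO[C:2]([CH:5]=[CH2:6])=[CH2:7].O=C[C:4](Br)=[CH2:3]>>CO[C:2]1=[CH:5][CH2:6][C@:4](Br)(C=O)[CH2:3][CH2:7]1`. The diene `CO[C:2]([CH:5]=[CH2:6])=[CH2:7]` carries a methoxy group on its inner carbon C2, and both of its ends, C6 and C7, are plain methylene carbons. In the dienophile `O=C[C:4](Br)=[CH2:3]`, C4 bears a bromine atom and a formyl group, while C3 is an unsubstituted methylene end. C6-C4 forms and C7-C3 forms. That gives the cyclohexene `COC1=CC[C@](Br)(C=O)CC1`, with the methoxy carbon and the new quaternary carbon across the ring from each other. At the saddle point the reacting atoms make a ring of six, endo, with the formyl group s-cis to the C3-C4 double bond.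

The forecaster reasoned that the methoxy group pushes electrons into the diene and that formyl and bromine pull them out of the dienophile. It expected this pairing to keep the barrier below that of an unsubstituted pair. The forecaster thought that the growing quaternary centre at C4 would add a small cost. For the reaction energy, the forecaster reasoned that two pi bonds turn into two sigma bonds. It expected the lost conjugation of the aldehyde to trim that gain.

Convention for these notes: energies are given in electronic energy at ωB97M-V/def2-TZVP//B3LYP-D3(BJ)/def2-SVP in the gas phase, unless something else is named, and a barrier is counted from the separated molecules. The calculation gives a 12.4 kcal/mol barrier in electronic energy above the separated molecules at ωB97M-V/def2-TZVP//B3LYP-D3(BJ)/def2-SVP in the gas phase. On the height, the blind forecast of 13.0 kcal/mol for the barrier in electronic energy above the separated molecules at ωB97M-V/def2-TZVP//B3LYP-D3(BJ)/def2-SVP in the gas phase came out 0.6 kcal/mol too high, which counts as a hit. For the overall energy change I have a -49.9 kcal/mol reaction energy in electronic energy between the separate, relaxed molecules of the two sides at ωB97M-V/def2-TZVP//B3LYP-D3(BJ)/def2-SVP in the gas phase. The blind forecast of -38.0 kcal/mol for the reaction energy in electronic energy between the separate, relaxed molecules of the two sides at ωB97M-V/def2-TZVP//B3LYP-D3(BJ)/def2-SVP in the gas phase came out 11.9 kcal/mol too high.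

Now the kinds of energy, one at a time. With zero-point energy the same saddle point has a 14.2 kcal/mol barrier in electronic energy with zero-point energy above the separated molecules at ωB97M-V/def2-TZVP//B3LYP-D3(BJ)/def2-SVP in the gas phase. The enthalpy version is a 13.6 kcal/mol barrier in enthalpy above the separated molecules at ωB97M-V/def2-TZVP//B3LYP-D3(BJ)/def2-SVP in the gas phase. The free-energy version comes out as a 27.7 kcal/mol barrier in free energy (harmonic, 1 atm) above the separated molecules at ωB97M-V/def2-TZVP//B3LYP-D3(BJ)/def2-SVP in the gas phase. Reminder on the low-mode treatment after Grimme: each vibration's entropy is placed between that of a harmonic oscillator and that of a free rotor, closer to the rotor the softer the vibration, while zero-point energy and enthalpy stay harmonic. Treated that way, the result is a 28.1 kcal/mol barrier in free energy (low modes after Grimme, 1 atm) above the separated molecules at ωB97M-V/def2-TZVP//B3LYP-D3(BJ)/def2-SVP in the gas phase. Changing the standard state of the harmonic value leaves a 25.8 kcal/mol barrier in free energy (harmonic, 1 M) above the separated molecules at ωB97M-V/def2-TZVP//B3LYP-D3(BJ)/def2-SVP in the gas phase.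

Next, the other zero, the complex that the two molecules form. Counting from it, the optimised structures yield a 10.7 kcal/mol barrier in electronic energy above the complex of the two partners at ωB97M-V/def2-TZVP//B3LYP-D3(BJ)/def2-SVP in the gas phase.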